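Begin with the two partners as drawn. In `C[C:4](C)=[S+:9][O-:3]` the carbon C4 bears two methyl groups and is doubly bonded to S9. S9 carries the formal positive charge and is bonded to O3, which carries the formal negative charge. C4, S9 and O3 thus form a chain of three atoms with a reactive site at each terminus. In `CC(C)OC[C:1]#[CH:8]` the two carbons of the triple bond C1-C8 differ: C8 is the terminal carbon and bears one hydrogen, while C1 bears a methylene group that leads through an ether oxygen to an isopropyl group.

A ring can close across these partners. C4 and O3 each take one carbon of the triple bond, and the product ring has five atoms: C1, C8, C4, S9 and O3. Two pairings are open. On the substituted carbon at oxygen path, `C[C:4](C)=[S+:9][O-:3].CC(C)OC[C:1]#[CH:8]>>CC(C)OC[C:1]1=[CH:8][C:4](C)(C)[S:9][O:3]1`, C4-C8 forms and O3-C1 forms. In the product, `CC(C)OC[C:1]1=[CH:8][C:4](C)(C)[S:9][O:3]1`, the ring runs from C1 through C8, C4, S9 and O3 back to C1, and the carbon with the methylene group is bonded to oxygen. On the substituted carbon at carbon path, `C[C:4](C)=[S+:9][O-:3].CC(C)OC[C:1]#[CH:8]>>CC(C)OC[C:1]1=[CH:8][O:3][S:9][C:4]1(C)C`, C4-C1 forms and O3-C8 forms. In this product, `CC(C)OC[C:1]1=[CH:8][O:3][S:9][C:4]1(C)C`, the ring runs from C1 through C8, O3, S9 and C4 back to C1, and the carbon with the methylene group is bonded to C4. On each path C4-S9 is drawn double on the reactant side and single on the product side, and C1-C8 is drawn triple and then double.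

The fork leaves several questions open. How far have the new bonds come at each transition state? Do the two new bonds of one path share the same progress? Which pairing has the lower barrier, and by how much? How do the two product rings compare in energy?

Take the substituted carbon at oxygen path. Its reacting atoms form a ring of five atoms at the transition state. The bond orders are of Wiberg's kind, in the IAO basis, at B3LYP-D3(BJ)/def2-SVP. For the bond from C4 to the terminal carbon, C4-C8 has covered 37% of the way to its product bond order at the transition state of the substituted carbon at oxygen path. For the bond from O3 to the carbon with the methylene group, O3-C1 has covered 24% of the way to its product bond order.

The substituted carbon at carbon path also has a ring of five reacting atoms at its transition state, now with C4 meeting C1 and O3 meeting C8. C4-C1 has covered 31% of the way to its product bond order at the transition state of the substituted carbon at carbon path, and O3-C8 has covered 31% of the way to its product bond order. In the calculation, at the transition state of the substituted carbon at carbon path, C4-C1 and O3-C8 are about equally far along.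

Now the energies. The setting, unless another is named: electronic energy, ωB97M-V/def2-TZVP//B3LYP-D3(BJ)/def2-SVP, the gas phase, with a barrier measured from the separated molecules. For the two rival transition states, going from the substituted carbon at carbon path to the substituted carbon at oxygen path lowers the barrier in electronic energy above the separated molecules at ωB97M-V/def2-TZVP//B3LYP-D3(BJ)/def2-SVP in the gas phase by 2.4 kcal/mol, from 24.0 kcal/mol to 21.6 kcal/mol. On these barriers, the substituted carbon at oxygen path is favoured over the substituted carbon at carbon path, of the paths computed.

What sets the two transition states apart? One question concerns the overall progress of the forming bonds: the mean share of their change in bond order that the two forming bonds have made at the transition state of the substituted carbon at carbon path, 31%, and that at the transition state of the substituted carbon at oxygen path, 31%, are about the same. A related question is where each transition state stands on its path: the transition state is early in both paths. Another concerns the balance between the two forming bonds within each path: the synchronicity at the transition state of the substituted carbon at oxygen path, 0.80, is smaller than that at the transition state of the substituted carbon at carbon path, 0.99.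

The two products remain, each with its own placing of oxygen and C4 on the former triple bond. The reaction energy in electronic energy between the separate, relaxed molecules of the two sides at ωB97M-V/def2-TZVP//B3LYP-D3(BJ)/def2-SVP in the gas phase on the substituted carbon at carbon path, -49.3 kcal/mol, is higher than that on the substituted carbon at oxygen path, -50.4 kcal/mol.

The two transition states come up once more. The barrier in electronic energy above the separated molecules at B3LYP-D3(BJ)/def2-SVP in the gas phase on the substituted carbon at oxygen path, 11.9 kcal/mol, is lower than that on the substituted carbon at carbon path, 14.1 kcal/mol.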